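`O=c1o[cH:7][cH:6][c:4](C(F)(F)F)[cH:8]1.FC(F)(F)[C:5]#[CH:2]>>O=C1O[C@H:7]2[CH:6]=[C:4](C(F)(F)F)[C@@H:8]1[CH:2]=[C:5]2C(F)(F)F`

`O=c1o[cH:7][cH:6][c:4](-c2ccccc2)[cH:8]1.FC(F)(F)[C:5]#[CH:2]>>O=C1O[C@H:7]2[CH:6]=[C:4](c3ccccc3)[C@@H:8]1[CH:2]=[C:5]2C(F)(F)F`

The two reactions shown share their class: either one, taken from left to right as drawn, is a Diels-Alder reaction of a 2-pyrone with an alkyne.

In the trifluoromethyl member and the phenyl member alike, the alkyne on the left-hand side is the same molecule: C2 carries hydrogen and C5 carries a trifluoromethyl group. Its partner on that side is in each case a six-membered ring made of the ring oxygen, the carbonyl carbon, C8, C4, C6 and C7, with C7 bonded to the ring oxygen and C8 bonded to the carbonyl carbon. The right-hand side of each reaction is a single bicyclic lactone. Two bonds are new there: C8-C2 and C7-C5. No bond between two atoms is gone. C7 and C8 are bridgeheads on this side, linked by three bridges of two atoms each: the ring oxygen with the carbonyl carbon, C6 with C4, and C5 with C2. C4-C6 rises to a double bond, C8-C4 and C6-C7 drop to single bonds, and C2-C5 drops from a triple to a double bond. The one group that is changed stands on C4: a trifluoromethyl group in the trifluoromethyl member, a phenyl group in the phenyl member. On the left-hand side C4 is one of the atoms whose bonds change order; it is bonded to C8, one end of a new bond, while C7, one end of the other new bond, lies beyond C6. On the right-hand side the group stands on C4 next to the bridgehead C8, with C6 between C4 and C7.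

The reaction energies compared are electronic ones, from the single level B3LYP-D3(BJ)/def2-SVP; for both members the reaction energy is taken between the separate, relaxed molecules of the two sides, right-hand side less left-hand side; structures are not part of the comparison: reactants and products are the gas-phase ones in both media; which member has the lower, that is the more negative, reaction energy is said only for differences above 1.0 kcal/mol.

The trifluoromethyl member has a reaction energy of -45.6 kcal/mol in the gas phase, the phenyl member one of -45.3 kcal/mol; with a difference of 0.3 kcal/mol no lower member is named.

In a conductor-like polarizable continuum model of acetonitrile the trifluoromethyl member shows a reaction energy of -44.9 kcal/mol, the phenyl member one of -43.5 kcal/mol; the trifluoromethyl member's reaction energy is the lower of the two, by 1.4 kcal/mol.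

The difference, the phenyl member's reaction energy less the trifluoromethyl member's, is what a formal exchange would cost or give: the phenyl member's reaction forwards together with the trifluoromethyl member's backwards.

As the medium changes, the trifluoromethyl member's reaction energy shifts by +0.7 kcal/mol, the phenyl member's by +1.8 kcal/mol; the difference reads +0.3 kcal/mol in the gas phase and +1.4 kcal/mol in the conductor-like model of acetonitrile and so changes by 1.1 kcal/mol.

From 315 reactions of this class 533 pairs were formed and counted: this change of medium shifts a reaction energy by 2.0 kcal/mol and the difference within a pair by 0.5 kcal/mol, median sizes; in eight pairs out of ten the difference changes by at most 0.9 kcal/mol; 414 pairs can be ranked in the gas phase, and in the conductor-like model of acetonitrile the ranking is unchanged in 383, reversed in none and lost, as too close, in 31; this pair is one of the pairs counted for the class.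

For one more pair from the class, the difference in the conductor-like model of acetonitrile can be put equal to the one in the gas phase, a rule that is off by 0.9 kcal/mol or less eight times out of ten; of the 414 ranked pairs the ranking survives in 383; for a single reaction energy the median shift is 2.0 kcal/mol: at least twice a difference's 0.5 kcal/mol; agreement between the two settings is counted; the accuracy of the continuum model is a separate matter.

This pair: a change of 1.1 kcal/mol in the difference, outside the 0.9 kcal/mol that covers eight pairs in ten; no ranking can be given in the gas phase; in the conductor-like model of acetonitrile the trifluoromethyl member is the lower.

How often such an estimate holds was counted on some computed cases of the class; for further cases it may hold less often.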